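How far along its path does the saddle point of this step lie, and where does that put it among the steps of its own class?

Let us begin at the reactant end of the path, before any bond has started to change, with the reaction as drawn: `CCC=[C:1]=[O:8].C[C:5](Cl)=[C:3]=O>>CC/C=[C:1]1/[O:8][C:3](=O)[C@:5]1(C)Cl`. As drawn, from left to right, this step is a [2+2] cycloaddition of two ketenes to a 4-alkylidene beta-lactone (the diketene type).

At this end of the path there are two separate molecules, `CCC=[C:1]=[O:8]` and `C[C:5](Cl)=[C:3]=O`, and both have the same core: a carbon in the middle of two double bonds, one to another carbon and one to oxygen. In the first molecule that middle carbon is C1, and its oxygen is O8. The other double bond of C1 runs to an unlabelled carbon that bears one hydrogen and an ethyl group. In the second molecule the middle carbon is C3, which holds an unlabelled oxygen by one double bond and C5 by the other. C5 is the end carbon of this ketene, and it bears a methyl group and a chlorine atom.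

Now read across to the product, `CC/C=[C:1]1/[O:8][C:3](=O)[C@:5]1(C)Cl`. Two bonds form. C5-C1 is a new bond, joining the end carbon of the chlorine-bearing ketene to the middle carbon of the ethyl-bearing one. C3-O8 is a new bond, joining the middle carbon of the chlorine-bearing ketene to the oxygen of the ethyl-bearing one. No bond breaks. C5-C3 drops to a single bond, and C1-O8 drops to a single bond.

In the drawn product C1, O8, C3 and C5 make up a four-membered ring. C1 keeps its double bond to the carbon with the ethyl group, and that carbon stands outside the ring. C3 keeps its double bond to the unlabelled oxygen. O8 links C1 and C3. C5 now has four single bonds, to C1, C3, the methyl group and the chlorine atom, and the product is drawn with one configuration at this carbon.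

The groups at the reacting atoms are these: methyl and chlorine directly on C5, and the ethyl group on the carbon next to C1. C3 and O8 carry no alkyl group and no halogen.

Energies are electronic, at B3LYP-D3(BJ)/def2-SVP in the gas phase, counted from the complex of the two partners; how far a bond has come means the share made of its change in Wiberg bond order between the path's two ends. The barrier comes to 25.1 kcal/mol, the reaction energy to -29.3 kcal/mol. At the saddle point C5-C1 measures 1.97 Å (bond order 0.42) and C3-O8 measures 2.20 Å (bond order 0.17). 30%: so far, on the mean, the two forming bonds have come at the saddle point; over 251 steps of the class, computed alike, the median is 33%, and the middle eight tenths run from 26% to 44%: this step lies inside that span. Halved at the median of their reaction energies, -30.8 kcal/mol, these steps show a median of 28% at the saddle points of the more downhill half and of 39% in the other half: in this class the bonds have come less far at the saddle points of the more downhill steps; this step is of the less downhill half. Three classes, computed alike and ordered by their median reaction energies, each with that median and, behind it, the median of how far the bonds have come at its saddle points: 120 steps of the kind a 1,3-dipolar cycloaddition of an azomethine imine to an alkene: -37.5 kcal/mol, 31%; this step's own class, 251 steps: -30.8 kcal/mol, 33%; 128 steps of the kind a loss of dihydrogen from a five-membered ring (a 1,4-elimination across the ring): +10.1 kcal/mol, 47%. Over the steps of this step's class the bond in C5-C1's place is the further along at the saddle point in 97 of every 100, the one in C3-O8's place in 0; in 3 the two are level or no call can be made; in this step C5-C1 is the further along. In this step's class the bonds have come within 11 points of the class's median in eight of ten or more of the steps: so much to allow for on a next step of the class; less far the more downhill that next step is.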